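`[CH2:8]=[NH+:5][CH2-:4].CC(C)(C)[CH:1]=[CH2:3]>>CC(C)(C)[C@@H:1]1[CH2:4][NH:5][CH2:8][CH2:3]1`

`[CH2:8]=[NH+:5][CH2-:4].COC[CH:1]=[CH2:3]>>COC[C@@H:1]1[CH2:4][NH:5][CH2:8][CH2:3]1`

One class holds both reactions shown: taken from left to right as drawn, either one is a 1,3-dipolar cycloaddition of an azomethine ylide to an alkene.

The single change between the two structures is the group on C1: a tert-butyl group in the tert-butyl member, a methoxymethyl group in the methoxymethyl member. The left-hand side of each reaction holds two molecules. One is the azomethine ylide, a chain of C8, N5 and C4 with a double bond between C8 and N5, a positive charge on N5 and a negative charge on C4. The other is the alkene, with its double bond between C3 and C1. The right-hand side holds one neutral molecule, a saturated ring of five atoms: C1, C4, N5, C8 and C3. Two bonds are new there, C8-C3 and C4-C1. C8-N5 drops to a single bond, C3-C1 drops to a single bond, and the charges on N5 and C4 are gone. The changed group sits directly on C1, an atom whose bonds change: an alkene carbon on the left-hand side, a ring carbon bonded to C4 and C3 on the right-hand side.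

The four numbers rest on the structures optimised in the gas phase; reaction energies are ranked with their signs, the more negative being the lower, and not ranked at 1.0 kcal/mol or less apart; either member's reaction energy is a difference between the separate, relaxed molecules of the two sides: right-hand side less left-hand side; only the medium changes; the reaction energies stay electronic and at B3LYP-D3(BJ)/def2-SVP.

In the gas phase the reaction energy of the tert-butyl member is -65.5 kcal/mol and that of the methoxymethyl member -67.2 kcal/mol; the two differ by 1.7 kcal/mol, with the methoxymethyl member the lower.

In a conductor-like polarizable continuum model of toluene the tert-butyl member shows a reaction energy of -63.8 kcal/mol, the methoxymethyl member one of -65.9 kcal/mol; the difference comes to 2.1 kcal/mol, and the lower value belongs to the methoxymethyl member.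

Subtracting the tert-butyl member's reaction energy from the methoxymethyl member's gives the energy of a formal exchange: the methoxymethyl member's reaction forwards, the tert-butyl member's backwards.

The tert-butyl member's reaction energy shifts by +1.7 kcal/mol between the gas phase and the conductor-like model of toluene; the methoxymethyl member's shifts by +1.3 kcal/mol; the difference between the two changes by 0.4 kcal/mol, from -1.7 kcal/mol to -2.1 kcal/mol.

In this class, where 381 pairs of 354 reactions are counted, one reaction energy shifts by 2.3 kcal/mol and a pair's difference by 0.3 kcal/mol (median sizes); in eight pairs out of ten the difference changes by 0.5 kcal/mol at most; ranking is possible in the gas phase for 298 pairs: in the conductor-like model of toluene the ranking comes out the same in 288, opposite in none, too close to call in 10; this pair was itself counted.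

In the case of one more pair from this class, the difference in the gas phase is kept as the estimate in the conductor-like model of toluene, with 0.5 kcal/mol either way covering eight cases out of ten; in 288 of the 298 ranked pairs the lower member stays the same; the 0.3 kcal/mol of a difference compares with 2.3 kcal/mol for a reaction energy on its own: at least double; the counts compare one setting with the other and give no verdict on the continuum model.

For this pair the rule is off by 0.4 kcal/mol, a miss within the 0.5 kcal/mol that covers eight pairs in ten; the methoxymethyl member stays the lower member, in the gas phase and in the conductor-like model of toluene.

How often such an estimate holds was counted on some computed cases of the class; for further cases it may hold less often.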